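The case begins with the drawn structures: `O=S(=O)(c1ccccc1)n1c(C[OH:7])cc2cccnc21.CN(C)c1cc[n+:4]([C:1](C)=O)cc1.CC(=O)[O-:8]>>C[C:1](=O)[O:7]Cc1cc2cccnc2n1S(=O)(=O)c1ccccc1.CC(=O)[OH:8].CN(C)c1cc[n:4]cc1`. What happens here is an acyl transfer from an acyl pyridinium ion to an alcohol, with a carboxylate taking the proton. The substrate bears a methylene group on its five-membered ring, and the ring nitrogen beside that carbon carries the phenylsulfonyl group. The methylene group carries O7, and O7 carries H7. In the acetyl dimethylaminopyridinium, the acetyl carbon C1 is bonded to the ring nitrogen N4, which bears the formal positive charge. The acetate brings O8 with a formal negative charge. On the right of the arrow, C1 is bonded to O7, the former H7 is bonded to O8, and N4 is a neutral ring nitrogen. O7-C1 and H7-O8 form; C1-N4 and O7-H7 break.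

The forecaster had the structures, the bonds that change, the method and the questions, and no number. The forecaster expected one general-base-assisted transition state in which O7 would attack C1 as the acetate pulled H7 away and the neutral pyridine departed. The dimethylamino group was thought to make the pyridinium somewhat less electrophilic. The forecaster judged C1 to remain very reactive because the ring nitrogen would be a good leaving group once neutralised. The forecaster reasoned that the sulfonylated ring would make the hydroxyl slightly more acidic and a slightly poorer nucleophile. The forecaster pictured the reactants in the gas phase as a tight ion pair with strong electrostatic attraction. It reasoned that reaching the transition state would cost some of that attraction. It expected neutralisation of charge to be strongly favourable. From these considerations the forecaster inferred a value for the barrier.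

For the proton, the forecaster argued that acetate would be a weaker base than an alkoxide in the gas phase. It reasoned that the proton could not leave until O7 had bonded substantially to C1 because that bonding would acidify the hydroxyl. The forecaster expected the proton near the midpoint of the oxygen-to-oxygen line. It expected the carbon-oxygen bond to be largely developed there, and it guessed that H7 would lean slightly towards the acetate side.

Both geometries and energies come from a neural network potential named OrbMol v2. The potential imitates ωB97M-V with def2-TZVPD. A small network trained on related steps at the potential's target DFT level corrected each electronic energy. Values are gas-phase electronic energy, measured from the minimum on the reactant side; at the reactant end the molecules lie together as one complex. For the height of this step, the computation gives an 11.5 kcal/mol barrier; the blind guess of 11.0 kcal/mol for the barrier lay 0.5 kcal/mol too low. Next comes a -23.6 kcal/mol reaction energy between the path's two minima, where the products stay together as one complex. A single arrangement and conformer of the partners was followed, and a lower one may exist.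

The geometry is the remaining question. Wiberg bond orders were taken from GFN2-xTB. Around C1 the computation shows O7-C1 with a bond order of 0.27 in the transition state and C1-N4 with a bond order of 0.83. Around H7 stand O7-H7 with a bond order of 0.40 and H7-O8 with a bond order of 0.44. In lengths, the computed geometry has O7-C1 at 2.02 Å at the saddle and an O7-C1 distance of 1.34 Å at the end of the path. By both bond order and length, O7-C1 is less developed at the saddle than the forecaster expected. For the bond to the pyridine ring, the optimised structures show a C1-N4 distance of 1.47 Å at the path's start and a C1-N4 distance of 1.52 Å in the transition structure.

The hydroxyl comes next, with an O7-H7 length of 1.00 Å at the reactant end. Beside it stands an O7-H7 distance of 1.21 Å at the saddle; the guess of 1.25 Å for O7-H7 turned out 0.04 Å too long. On the acetate side, the calculation places an H7-O8 distance of 1.02 Å at the end of the path. With it goes an H7-O8 distance of 1.20 Å at the saddle point. The forecast of 1.18 Å for H7-O8 came out 0.02 Å too short. Electronic energies contain no zero-point energy, and a hydrogen moves in this step. The drawing leaves out a hydrogen bond from the former H7 to N4, present at the end. The path ends with the pyridine off the carbon, and a shallow adduct in between cannot be ruled out at the reference level.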